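The forecaster thought at once of a nitrogen shifting from one end of a three-carbon frame to the other. The reaction as drawn is `C[N:2](N)[CH2:5][C:4](N)=[C:8]=N>>[H]/N=[C:8](/[C:4](N)=[CH2:5])[N:2](C)N`.

What do the drawings themselves say? In the reactant `C[N:2](N)[CH2:5][C:4](N)=[C:8]=N`, N2 carries a methyl group and an amino group and is bonded to the methylene carbon C5. C5 is bonded to C4, which bears an amino group and is doubly bonded to C8. In the product `[H]/N=[C:8](/[C:4](=[CH2:5])N)[N:2](C)N`, N2-C8 forms and N2-C5 breaks. C8-C4 drops to a single bond, and C4-C5 rises to a double bond. The four reacting atoms form a ring of four at the transition state.

What shape did the forecaster give the saddle point? The forecaster pictured N2 bridging both carbons, with both contacts expected to be partial. The forecaster reasoned that the lone pair on N2 should add readily at C8. It thought that the amino group on C4 would soften that pull, and that the same group would steady the alkene character developing at C4 and C5. The forecaster judged the step to be energy-releasing, because the cumulated unit would give place to a conjugated one. The forecaster concluded from these two points that the transition state should be central. It expected the forming contact to be somewhat longer than the breaking one, and it expected both to be stretched well beyond ordinary bonds.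

How high did the forecaster put the barrier? The forecaster argued that a four-membered bridge would hold two weak partial bonds at once, so that the climb should be costly.

What does the calculated saddle point look like? The calculation gives lengths of 1.54 Å for N2-C8 and 1.82 Å for N2-C5 at the transition state. For what follows, the bond orders are of Wiberg's kind, in the IAO basis and the charges are IAO charges, at B3LYP-D3(BJ)/def2-SVP on the data set's geometries. The calculation assigns a bond order of 0.83 for N2-C8 at the transition state and a bond order of 0.61 for N2-C5. On how far each has come: N2-C8 has made 75% of its change in bond order, and N2-C5 has made 40% of its change in bond order. On the pair as a whole: the two forming and breaking bonds have made 57% of their change in bond order on average. The carbon frame shows a bond order of 1.32 for C8-C4 and a bond order of 1.21 for C4-C5.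

How high is the climb? A word on conventions comes before the energies: energies are given in electronic energy at B3LYP-D3/TZVP in the gas phase, unless something else is named, and a barrier is counted from the reactant as the data set optimised it on its own. The energies are the RGD1 data set's own, at B3LYP-D3/TZVP; the set assigned the saddle point to this reaction with a trained classifier and reports no path followed from it at a DFT level; bond orders and charges are ours, at B3LYP-D3(BJ)/def2-SVP on the data set's geometries. The calculation gives a 44.1 kcal/mol barrier in electronic energy at B3LYP-D3/TZVP in the gas phase (above the reactant as the data set optimised it on its own). Between the two sides it gives a reaction energy of -22.8 kcal/mol in electronic energy at B3LYP-D3/TZVP in the gas phase (between the molecules of the two sides, each as the data set optimised it on its own). For the back reaction it gives a reverse barrier of 66.9 kcal/mol in electronic energy at B3LYP-D3/TZVP in the gas phase (above the product as the data set optimised it on its own).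

What became of each guess? On the place of the saddle point: the blind forecast that the transition state would be central holds: the saddle point is central. On one of the two lengths: the blind forecast of 2.10 Å for N2-C8 at the transition state came out 0.56 Å too long. On the other length: the forecast of 2.00 Å for N2-C5 came out 0.18 Å too long. On the height of the climb: the blind forecast of 36.0 kcal/mol for the barrier in electronic energy at B3LYP-D3/TZVP in the gas phase (above the reactant as the data set optimised it on its own) came out 8.1 kcal/mol too low.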